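`N[CH:6]1[O:3][CH2:9][CH2:2]1`

Question: what does a methyl group in place of hydrogen on C2 do to the cleavage of an oxetane ring bearing an amino group into an enamine and formaldehyde?

Start from the structures as drawn. The hydrogen member is `N[CH:6]1[O:3][CH2:9][CH2:2]1`, a ring of four atoms made up of O3, C6, C2 and C9. The amino group stands on C6, which is bonded to O3 on one side and to C2 on the other. In the step `N[CH:6]1[O:3][CH2:9][CH2:2]1>>N[CH:6]=[CH2:2].[O:3]=[CH2:9]` the bonds C9-C2 and C6-O3 break, C6-C2 rises to a double bond and C9-O3 rises to a double bond. The methyl member, `C[CH:2]1[CH2:9][O:3][CH:6]1N`, carries its extra group on C2 and gives `C/[CH:2]=[CH:6]/N` beside `[CH2:9]=[O:3]`. C2 is itself a reacting atom: it gives up its bond to C9. It is also the neighbour of C6, the atom that gives up its bond to O3. How high is each barrier? Which of the two breaking bonds has come further at each saddle point? Where does the charge sit?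

For the energies, the level is ωB97M-V/def2-TZVP//B3LYP-D3(BJ)/def2-SVP in the gas phase and the energies are given in electronic energy, unless something else is named; a barrier is counted from the minimum at the reactant end of the path. According to the calculation, going from the hydrogen member to the methyl member raises the barrier in electronic energy above the minimum at the reactant end of the path at ωB97M-V/def2-TZVP//B3LYP-D3(BJ)/def2-SVP in the gas phase by 1.3 kcal/mol, from 45.2 kcal/mol to 46.5 kcal/mol.

Now the transition states, in each of which the reacting atoms form a ring of four atoms. For what comes next, by bond order is meant the Wiberg bond order in the IAO basis, by charge the IAO charge, at B3LYP-D3(BJ)/def2-SVP. The methyl group stands on C2. The bond to ask about at once is the one from C2 to C9, and the computed result is that the share of its change in bond order that C9-C2 has made at the transition state of the hydrogen member, 21%, and the share of its change in bond order that C2-C9 has made at the transition state of the methyl member, 18%, are about the same. Next door is the bond from C6 to O3, where the share of its change in bond order that C6-O3 has made at the transition state of the hydrogen member, 75%, and that at the transition state of the methyl member, 74%, are about the same. Within each member the two bonds can be set against each other: C6-O3 is further along than C9-C2 at the transition state of the hydrogen member, and at the transition state of the methyl member, C2-C9 is less advanced than C6-O3. As for the place of the saddle point on the path, the transition state is central in both members.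

The charges go atom by atom, starting at the substituted carbon: the charge on C2 at the transition state of the methyl member, -0.16 e, is more positive than that at the transition state of the hydrogen member, -0.32 e. On its neighbour with the amino group, the charge on C6 at the transition state of the hydrogen member, 0.18 e, and that at the transition state of the methyl member, 0.17 e, are about the same. For the departing oxygen, the charge on O3 at the transition state of the hydrogen member, -0.70 e, and that at the transition state of the methyl member, -0.70 e, are about the same. For the methylene carbon of the formaldehyde fragment, the charge on C9 at the transition state of the hydrogen member, 0.06 e, and that at the transition state of the methyl member, 0.05 e, are about the same.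

Where does the step end? In the optimised end points, the reaction energy in electronic energy between the minima at the two ends of the path at ωB97M-V/def2-TZVP//B3LYP-D3(BJ)/def2-SVP in the gas phase for the hydrogen member, 12.0 kcal/mol, is lower than that for the methyl member, 13.5 kcal/mol.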